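I read the bonds to make and break off `N#CC[CH:5]=[CH2:4].N#Cc1cccc([C:10](=[O:2])[O:1][OH:8])c1>>N#CC[C@H:5]1[CH2:4][O:8]1.N#Cc1cccc([C:10]([OH:2])=[O:1])c1`. C4-O8, C5-O8 and H8-O2 form. O8-H8 and O8-O1 break. C4-C5 drops to a single bond. C10-O2 drops to a single bond. O1-C10 rises to a double bond. C5 bears the chain with the cyano group, and C4 is the methylene end. O8 starts on the peracid, joined to O1 and H8. It ends joined to C4 and C5, while H8 ends on O2. The product `N#CC[C@H]1CO1` carries a three-membered ring.

As drawn, from left to right, this step is an epoxidation of an alkene by a peracid (the Prilezhaev reaction).

Now my questions. How high is the barrier of this step? How far does the kind of energy move that number? How far does the starting point of the count move it?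

I need an energy now. Unless the sentence names something else, read every energy as electronic energy at ωB97M-V/def2-TZVP on geometries from B3LYP-D3(BJ)/def2-SVP in the gas phase and every barrier as measured from the separated molecules. I begin with the bare electronic climb, and I get a barrier of 25.0 kcal/mol in electronic energy above the separated molecules at ωB97M-V/def2-TZVP//B3LYP-D3(BJ)/def2-SVP in the gas phase. Zero-point energy comes next, and I write down a barrier of 25.0 kcal/mol in electronic energy with zero-point energy above the separated molecules at ωB97M-V/def2-TZVP//B3LYP-D3(BJ)/def2-SVP in the gas phase. With enthalpy I have a barrier of 24.9 kcal/mol in enthalpy above the separated molecules at ωB97M-V/def2-TZVP//B3LYP-D3(BJ)/def2-SVP in the gas phase. I move on to harmonic free energy, and the calculation finds a barrier of 36.1 kcal/mol in free energy (harmonic, 1 atm) above the separated molecules at ωB97M-V/def2-TZVP//B3LYP-D3(BJ)/def2-SVP in the gas phase.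

Then come the low modes. The treatment after Grimme gives each vibration an entropy between that of a harmonic oscillator and that of a free rotor, closer to the rotor the softer the vibration, and it keeps zero-point energy and enthalpy harmonic. With that treatment I get a barrier of 37.9 kcal/mol in free energy (low modes after Grimme, 1 atm) above the separated molecules at ωB97M-V/def2-TZVP//B3LYP-D3(BJ)/def2-SVP in the gas phase.

The standard state is my next change. The harmonic treatment now gives a barrier of 34.2 kcal/mol in free energy (harmonic, 1 M) above the separated molecules at ωB97M-V/def2-TZVP//B3LYP-D3(BJ)/def2-SVP in the gas phase. The treatment after Grimme gives a barrier of 36.0 kcal/mol in free energy (low modes after Grimme, 1 M) above the separated molecules at ωB97M-V/def2-TZVP//B3LYP-D3(BJ)/def2-SVP in the gas phase.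

Where does the count start? Up to here I have used the separated molecules. The two partners also form a complex, and I take that as a second starting point. From there I find a barrier of 28.6 kcal/mol in electronic energy above the complex of the two partners at ωB97M-V/def2-TZVP//B3LYP-D3(BJ)/def2-SVP in the gas phase. In free energy I find a barrier of 29.5 kcal/mol in free energy (harmonic, 1 M) above the complex of the two partners at ωB97M-V/def2-TZVP//B3LYP-D3(BJ)/def2-SVP in the gas phase.

I turn to the distance between the two starting points. Counted from the complex of the two partners the barrier in electronic energy at B3LYP-D3(BJ)/def2-SVP in the gas phase is 6.0 kcal/mol higher than counted from the separated molecules. Keep basis-set superposition in mind: with a double-zeta basis, partners that sit close use each other's basis functions, so the complex and the saddle point both come out a few kcal/mol too low relative to the separated molecules.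

Where does the step lead? I find a -56.5 kcal/mol reaction energy in electronic energy between the minima at the two ends of the path at B3LYP-D3(BJ)/def2-SVP in the gas phase. I note a -56.2 kcal/mol reaction energy in electronic energy between the minima at the two ends of the path at ωB97M-V/def2-TZVP//B3LYP-D3(BJ)/def2-SVP in the gas phase.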